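The forecaster's first thought on seeing `c1(c2c(NC(=O)[CH2:4][S:5][C@@H]2c2ccc(cc2)C)on1)C.[O:2][N:8]1C(=O)c2c(C1=O)cccc2>>O=C1Nc2onc(C)c2[C@H]([S:5][CH:4]1)c1ccc(cc1)C.c1ccc2C(=O)[N:8]([OH:2])C(c2c1)=O` would be of the carbon C4 and its hydrogen H4. The forecaster saw the structures, the changing bonds, the method and the questions, but no number.

In kind, the step is a hydrogen atom transfer to the phthalimide N-oxyl radical.

C4 is bonded to the ring sulfur S5 and to the amide carbonyl carbon. The phthalimide oxyl carries its radical oxygen O2 on N8. In the products the C4-H4 bond is lost and H4-O2 is a new bond.

How weak should the bond to H4 be? The forecaster reasoned that a radical at C4 would be stabilised from both sides. It expected the sulfur lone pair to donate into the singly occupied orbital. It also expected delocalisation into the carbonyl. The forecaster concluded that the C4-H4 bond would be unusually weak.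

How readily should the oxyl react? The forecaster judged the radical to be only moderately reactive because its spin would be spread across the nitrogen-oxygen unit. It argued that polar effects should lower the barrier somewhat, since the electrophilic oxygen should pair well with the sulfur-substituted carbon. Against this it expected an intrinsic barrier that would not be negligible. It also reasoned that the two partners would have to give up part of their noncovalent stabilisation. The forecaster concluded with a single figure for the barrier.

What should the transferring hydrogen look like at the transition state? The forecaster reasoned that an oxygen-hydrogen bond would be intrinsically shorter than a carbon-hydrogen bond. It expected the two distances to be similar, with H4-O2 slightly the shorter of the pair. The forecaster judged each distance in a single figure.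

How high does the barrier lie, then? For all that comes now, energies are gas-phase electronic energy, counted from the complex of the two partners. A neural network potential named OrbMol v2 provided both geometries and energies. The potential aims to copy ωB97M-V with def2-TZVPD. Every electronic energy holds a correction from a small network taught on similar steps at the potential's target DFT level.

This step has a barrier of 25.4 kcal/mol. The blind guess of 10.0 kcal/mol for the barrier was 15.4 kcal/mol too low. One conformer and arrangement of the partners was followed, and a lower one may exist.

The energy of the whole step appears as a reaction energy that comes to 11.9 kcal/mol from one end of the path to the other, with the products still together as one complex.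

The bonds beside the transferring hydrogen come into view as well. For the bond between sulfur and carbon, the calculation gives an S5-C4 length of 1.81 Å in the path's first minimum, an S5-C4 distance of 1.75 Å at the transition state and an S5-C4 distance of 1.70 Å at the product end. On the oxyl side, the bond between nitrogen and oxygen shows N8-O2 measuring 1.25 Å at the reactant end, an N8-O2 distance of 1.32 Å at the saddle and an N8-O2 distance of 1.37 Å in the path's last minimum.

Now the bond that breaks. The optimised structures show a C4-H4 length of 1.09 Å at the path's start and a C4-H4 distance of 1.34 Å at the transition state. The forecast of 1.28 Å for C4-H4 turned out 0.06 Å too short.

The new bond appears with H4-O2 at 0.98 Å at the path's end and an H4-O2 distance of 1.21 Å at the saddle point. The forecast of 1.24 Å for H4-O2 was 0.03 Å too long. Electronic energies include no zero-point energy, and a hydrogen moves in this step.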